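`FC(F)(F)Oc1ccc([C:6]#[N+:2][CH-:3][CH:5]=[CH2:8])cc1`

Which bonds have to be made and which broken among C6, N2, C3, C5 and C8 as you pass from left to right in `FC(F)(F)Oc1ccc([C:6]#[N+:2][CH-:3][CH:5]=[CH2:8])cc1>>FC(F)(F)Oc1ccc([C:6]2=[N:2][CH:3]=[CH:5][CH2:8]2)cc1`? The step drawn here, read from left to right, is a 1,5-electrocyclisation of a C-vinyl nitrile ylide.

Look at the left side. You have an open chain of five atoms, running C6, N2, C3, C5, C8. C6 is triply bonded to N2 and carries an aryl ring, a benzene ring with a trifluoromethoxy group para to C6. N2 bears the formal positive charge. C3 bears the formal negative charge and one hydrogen. C5 has one hydrogen and is doubly bonded to C8, the methylene end of the chain.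

What has to be made? One bond, C6-C8, forms between the two ends of the chain, and no bond breaks. And what happens to the multiple bonds? C6-N2 drops to a double bond, C5-C8 drops to a single bond, and C3-C5 rises to a double bond. Where do the formal charges go? The product carries none. On the right you have a neutral five-membered ring; C6 now holds the aryl ring, N2 and C8, and C8 is a ring methylene between C6 and C5.

The two barriers told here count from the reactant at its lowest located minimum; in this class one molecule passes through the saddle point; all at B3LYP-D3(BJ)/def2-SVP in the gas phase, the geometries and harmonic frequencies too. To the electronic barrier is added the change in zero-point energy, the energy that a molecule's vibrations keep even at absolute zero. In electronic energy the barrier is 11.7 kcal/mol, with zero-point energy 11.6 kcal/mol: this step's correction comes to -0.1 kcal/mol. In the 73 steps counted for this class the median correction is -0.5 kcal/mol, four in five from -0.6 kcal/mol to -0.3 kcal/mol; this step's correction lies over that range. Taking 0.5 kcal/mol off the electronic barrier of each of these steps gave the one with zero-point energy to within 0.2 kcal/mol in at least four cases in five: the margin to keep. Tried on this step: 11.7 kcal/mol with 0.5 kcal/mol taken off comes to 11.2 kcal/mol; the calculation gives 11.6 kcal/mol: 0.4 kcal/mol off, outside the margin.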